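One bond has to be made and one broken in `C[C@@H](c1ccc(Cl)cc1)[CH:4]=[O+:7][BH-:3](C)C>>C[C@@H](c1ccc(Cl)cc1)[CH2:4][O:7][B:3](C)C`: H3-C4 forms and B3-H3 breaks. As drawn, from left to right, this step is a hydride shift from boron to carbon in the Lewis adduct of a borane and a carbonyl compound. The molecule on the left is neutral overall, with a formal positive charge on O7 and a formal negative charge on B3. Four atoms surround B3 there: H3, O7 and the carbons of two methyl groups. O7 is joined to C4 by a double bond, and C4 is the carbonyl carbon of an aldehyde unit, bearing one hydrogen and a bond to a neighbouring stereocentre. That stereocentre carries a methyl group, a hydrogen and a benzene ring with chlorine in the para position. The molecule on the right, an alkoxyborane, carries no formal charges. B3 has three neighbours in it: O7 and the carbons of the two methyl groups. C4-O7 drops to a single bond. C4 now bears the former H3 and a second hydrogen, and this methylene group stands between O7 and the stereocentre. O7 has two neighbours on this side, C4 and B3.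

Both levels are run on one set of geometries, from B3LYP-D3(BJ)/def2-SVP; all energies are electronic energies in the gas phase; by reaction energy is meant the difference between the reactant and the product, each at its lowest located minimum. This step's reaction energy reads -47.0 kcal/mol at B3LYP-D3(BJ)/def2-SVP and -45.8 kcal/mol at B3LYP-D3(BJ)/def2-TZVP, a shift of +1.2 kcal/mol. Over 253 counted steps of this class, shifts run from +0.3 kcal/mol to +1.5 kcal/mol in eight cases of ten, with a median of +1.1 kcal/mol; among those counted, this step lies inside that span. On a further step of the class, its reaction energy at B3LYP-D3(BJ)/def2-SVP plus 1.1 kcal/mol stands for the one at B3LYP-D3(BJ)/def2-TZVP, with a margin of 0.8 kcal/mol, that span's farthest reach from its median; it is the shift's spread that the margin measures: how near either level comes to the true value is another matter. For this step the rule yields -47.0 kcal/mol plus 1.1 kcal/mol, that is -45.9 kcal/mol; the value computed at B3LYP-D3(BJ)/def2-TZVP is -45.8 kcal/mol; 0.1 kcal/mol apart, inside the margin.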